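`C1C[C:5](=[O+:9][BH3-:7])CCO1`

One bond has to be made and one broken: H7-C5 forms and B7-H7 breaks, in the reaction `C1C[C:5](=[O+:9][BH3-:7])CCO1>>C1C[CH:5]([O:9][BH2:7])CCO1`. As drawn, from left to right, this step is a hydride shift from boron to carbon in the Lewis adduct of a borane and a carbonyl compound. The reactant `[BH3-:7][O+:9]=[C:5]1CCOCC1` is a single molecule. Its skeleton is a saturated six-membered ring of five carbons and one oxygen; two methylene groups lie on each side between the unlabelled ring oxygen and C5. C5 is the carbonyl carbon, with three neighbours: the two ring methylene carbons and O9, to which it is drawn with a double bond. O9 bears a formal positive charge and is bonded to B7 as well. B7 bears a formal negative charge and four substituents: O9, H7 and two further hydrogens that carry no label. The molecule as a whole is neutral, its two formal charges lying on adjacent atoms. The reacting atoms make up the chain C5, O9, B7, H7, and H7 has to pass from one end of this chain to the other. As drawn, the step has one species on each side and involves no second partner. C5-O9 drops to a single bond. O9 and B7 stay joined, by a single line in both drawings. The product `[BH2:7][O:9][CH:5]1CCOCC1` carries no formal charges: C5 now bears the former H7 as a new substituent and has four single bonds, O9 has the two neighbours C5 and B7, and B7 has three, O9 and the two unnamed hydrogens. The six-membered ring passes through the step intact. The geometries come from B3LYP-D3(BJ)/def2-SVP; the barriers, electronic energies in the gas phase, count from the reactant at its lowest located minimum. -1.9 kcal/mol: by so much this step's barrier moves from B3LYP-D3(BJ)/def2-SVP, 19.2 kcal/mol, to ωB97M-V/def2-TZVP, 17.3 kcal/mol. For that change the class's median is -1.7 kcal/mol over 151 steps computed alike; eight of ten lie between -2.6 kcal/mol and -0.8 kcal/mol; this step lies inside that span. What to allow for on a next step of this class computed alike: 0.9 kcal/mol around the barrier at B3LYP-D3(BJ)/def2-SVP with the class's median added, as in eight of ten or more of these steps. For this step the sum is 17.5 kcal/mol and the barrier at ωB97M-V/def2-TZVP 17.3 kcal/mol: 0.2 kcal/mol apart, within the allowance; with nothing added the two barriers lie 1.9 kcal/mol apart; this step is itself among the 151 steps counted.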